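`Br[c:9]1o[cH:8][cH:2][cH:1]1.C[N:7]=[O:6]>>C[N:7]1[C@:9]2(Br)O[C@@H:8]([CH:2]=[CH:1]2)[O:6]1`

`CC[c:9]1o[cH:8][cH:2][cH:1]1.C[N:7]=[O:6]>>CC[C@:9]12O[C@H:8]([CH:2]=[CH:1]1)[O:6][N:7]2C`

The two reactions drawn here belong to one class: read from left to right, each is a hetero-Diels-Alder reaction of a diene with a heterodienophile.

The single change between the two structures sits on C9: the bromo member carries a bromine atom there, the ethyl member an ethyl group. In each member the diene is a furan, a five-membered ring of one oxygen and the four carbons C9, C1, C2 and C8, with C9 and C8 bonded to the ring oxygen and a hydrogen on C8. The partner in both is nitrosomethane, the heterodienophile, with a methyl group on N7 and a double bond from N7 to O6. Two bonds form, C9-N7 and C8-O6, and no bond breaks as drawn. C9-C1 and C2-C8 each drop to a single bond, C1-C2 rises to a double bond, and N7-O6 drops to a single bond. The changed group stands on an atom that gains a bond: C9 ends up bonded to that group, the ring oxygen, C1 and N7. Each product is a bridged bicycle with C9 and C8 as its bridgeheads, linked by the ring oxygen, by C1 and C2, and by N7 and O6. The bromine atom or the ethyl group stays on bridgehead C9.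

The geometries come from B3LYP-D3(BJ)/def2-SVP for both levels; which barrier is the lower is said only for gaps over 1.0 kcal/mol; the kind of energy and the medium stay the same throughout: electronic energy, in the gas phase; a barrier means, for both members, the height above the separated molecules. The members are compared by their exo transition states, and the endo ones are left out.

The bromo member comes to a barrier of 17.0 kcal/mol at B3LYP-D3(BJ)/def2-SVP, the ethyl member to one of 16.6 kcal/mol, a gap of 0.4 kcal/mol: too close to call.

At ωB97M-V/def2-TZVP one finds a barrier of 23.4 kcal/mol for the bromo member and of 22.1 kcal/mol for the ethyl member: the two lie 1.3 kcal/mol apart, and the ethyl member has the lower barrier.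

The barriers move by +6.4 kcal/mol for the bromo member and by +5.5 kcal/mol for the ethyl member between B3LYP-D3(BJ)/def2-SVP and ωB97M-V/def2-TZVP; the ethyl member's barrier less the bromo member's makes a gap of -0.4 kcal/mol before the change and of -1.3 kcal/mol after, a move of 0.9 kcal/mol.

Over 509 counted pairs, made of 516 reactions of this class, a barrier's move has a median size of 5.1 kcal/mol, a gap's move one of 0.5 kcal/mol, and eight of ten gaps move by no more than 0.9 kcal/mol; 357 of the pairs have a gap that is called at B3LYP-D3(BJ)/def2-SVP: at ωB97M-V/def2-TZVP the order is kept in 331 of these, turned round in 1 and too close to call in 25; this pair is one of those counted.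

For a further pair of this class, the gap at ωB97M-V/def2-TZVP is usually found within 0.9 kcal/mol of the gap at B3LYP-D3(BJ)/def2-SVP; a barrier by itself moves by 5.1 kcal/mol in the median, at least twice as far as a gap (0.5 kcal/mol); what is counted is what the change of level does to a pair's gap, not the error of either level.

Worked on this pair: a move of 0.9 kcal/mol, within the allowance of 0.9 kcal/mol; at B3LYP-D3(BJ)/def2-SVP the two are too close to call; at ωB97M-V/def2-TZVP the ethyl member has the lower barrier.

How often such an estimate holds was counted on some computed cases of the class; for further cases it may hold less often.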